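Start with what sits where in the structures as drawn: `N#Cc1cccc([C:3]2=[C:9](C(F)(F)F)[CH2:1][C:4](=[O:8])[CH2:7]2)c1>>N#Cc1cccc([C:3]([C:9](C(F)(F)F)=[CH2:1])=[CH2:7])c1.[C-:4]#[O+:8]`. The five-membered ring holds C3, C9, C1, C4 and C7. The aryl ring bearing the cyano group sits on C3 and the trifluoromethyl group sits on C9, the two alkene carbons. Neither group stands on C4, the carbonyl carbon that carries O8, or on C1 and C7, the methylene carbons beside it. As drawn, from left to right, this step is a cheletropic loss of carbon monoxide from a cyclic ketone to a diene. The drawing shows what must break: C1-C4 and C7-C4, the two ring bonds to the carbonyl carbon. C1-C9 and C3-C7 each rise to a double bond, C4-O8 rises to a triple bond, and C9-C3 drops to a single bond.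

What would all that cost, judged from the structures alone? The forecaster reasoned that two strong carbon-carbon single bonds would have to stretch at once. It expected the two substituents to change the intrinsic numbers only modestly. The forecaster reasoned that carbon monoxide and two new pi bonds would nearly repay the two broken sigma bonds. That balance should leave the step mildly uphill.

How high is the saddle point, and measured how? Barriers are counted from the reactant at its lowest located minimum; unless something else is named they are given in electronic energy, in the gas phase, at ωB97M-V/def2-TZVP//B3LYP-D3(BJ)/def2-SVP. The calculation finds a barrier of 55.9 kcal/mol in electronic energy above the reactant at its lowest located minimum at ωB97M-V/def2-TZVP//B3LYP-D3(BJ)/def2-SVP in the gas phase. The blind forecast of 47.0 kcal/mol for the barrier in electronic energy above the reactant at its lowest located minimum at ωB97M-V/def2-TZVP//B3LYP-D3(BJ)/def2-SVP in the gas phase lies 8.9 kcal/mol under the calculated value.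

Is that one figure enough? Zero-point energy is the first thing to ask about, and with it the saddle point stands at a barrier of 53.5 kcal/mol in electronic energy with zero-point energy above the reactant at its lowest located minimum at ωB97M-V/def2-TZVP//B3LYP-D3(BJ)/def2-SVP in the gas phase. Enthalpy brings a barrier of 53.8 kcal/mol in enthalpy above the reactant at its lowest located minimum at ωB97M-V/def2-TZVP//B3LYP-D3(BJ)/def2-SVP in the gas phase. Free energy comes next, with a barrier of 53.0 kcal/mol in free energy (harmonic, 1 atm) above the reactant at its lowest located minimum at ωB97M-V/def2-TZVP//B3LYP-D3(BJ)/def2-SVP in the gas phase. The other standard state yields a barrier of 53.0 kcal/mol in free energy (harmonic, 1 M) above the reactant at its lowest located minimum at ωB97M-V/def2-TZVP//B3LYP-D3(BJ)/def2-SVP in the gas phase.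

Those free energies treat every vibration as harmonic, and a sceptic asks what the soft ones do. The treatment of low modes after Grimme gives each vibration an entropy between that of a harmonic oscillator and that of a free rotor, nearer the rotor the softer the vibration, while zero-point energy and enthalpy stay harmonic. This treatment yields a barrier of 53.3 kcal/mol in free energy (low modes after Grimme, 1 atm) above the reactant at its lowest located minimum at ωB97M-V/def2-TZVP//B3LYP-D3(BJ)/def2-SVP in the gas phase. For the other standard state the figure is a barrier of 53.3 kcal/mol in free energy (low modes after Grimme, 1 M) above the reactant at its lowest located minimum at ωB97M-V/def2-TZVP//B3LYP-D3(BJ)/def2-SVP in the gas phase.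

From where is the climb counted? The minimum at the reactant end of the path is a starting point of its own, and from it the calculation has a barrier of 55.7 kcal/mol in electronic energy above the minimum at the reactant end of the path at ωB97M-V/def2-TZVP//B3LYP-D3(BJ)/def2-SVP in the gas phase.

Where does the step lead? The path closes with a reaction energy in electronic energy between the minima at the two ends of the path at ωB97M-V/def2-TZVP//B3LYP-D3(BJ)/def2-SVP in the gas phase that comes to 23.8 kcal/mol. The geometry's own level returns a reaction energy in electronic energy between the minima at the two ends of the path at B3LYP-D3(BJ)/def2-SVP in the gas phase that comes to 28.9 kcal/mol. The separate molecules show a reaction energy in electronic energy between the separate, relaxed molecules of the two sides at ωB97M-V/def2-TZVP//B3LYP-D3(BJ)/def2-SVP in the gas phase that comes to 25.4 kcal/mol. The blind forecast of 6.0 kcal/mol for the reaction energy in electronic energy between the separate, relaxed molecules of the two sides at ωB97M-V/def2-TZVP//B3LYP-D3(BJ)/def2-SVP in the gas phase lies 19.4 kcal/mol under the calculated value.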